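`C1CCN([C:4]2=[CH:1][CH2:6]C[CH2:7]2)C1`

What sits on the reacting atoms? C4 carries the nitrogen of a pyrrolidine ring and is joined by a double bond to C1. C1 bears one hydrogen and leads on to C6, which holds H6 and one further hydrogen. On the other side of C4 stands C7, which holds H7 and one further hydrogen. C6 and C7 are not bonded to each other: one unlabelled methylene carbon links them and closes the carbon ring.

The reaction as drawn is `C1CCN([C:4]2=[CH:1][CH2:6]C[CH2:7]2)C1>>C1CCN([C:4]2=[CH:7]C[CH:6]=[CH:1]2)C1.[H][H]`.

The step drawn here, read from left to right, is a loss of dihydrogen from a five-membered ring (a 1,4-elimination across the ring).

Which bonds must change? H7-C7 breaks, C6-H6 breaks and H7-H6 forms, so two bonds break and one forms. Inside the ring, C7-C4 rises to a double bond, C1-C6 rises to a double bond and C4-C1 drops to a single bond. The nitrogen stays on C4 throughout, and the unlabelled methylene carbon takes no part in the drawn changes.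

What should the amino group do to the cost of this step? The forecaster reasoned that two carbon-hydrogen bonds would have to be largely broken while H7-H6 would be only partly formed. The forecaster pictured the nitrogen lone pair making C4 iminium-like, so that H7 could leave C7 with proton character. It argued that electron density pushed onto C1 would let C6 release H6 with hydride character. The forecaster concluded that this polarization would ease the barrier only moderately.

Where should the transition state lie? The forecaster reasoned that the step would be endothermic and that H7-H6 would be created late. It concluded that the transition state should lie late and look like the diene with a nearly formed hydrogen molecule.

Which carbon-hydrogen bond should go first? The same polarization was thought to make the two cleavages unequal. The forecaster argued that H7 should leave C7 ahead of H6, since C7 stands next to the iminium-like C4. It reasoned that H6 would have to wait for the new double bond C1-C6 to develop.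

And how many stages should there be? The forecaster expected both carbon-hydrogen bonds to change in one continuous event with a single transition state. That would make a path in one stage.

Now to the calculation. The level is B3LYP-D3(BJ)/def2-SVP in the gas phase and the energies are given in electronic energy, unless something else is named; a barrier is counted from the minimum at the reactant end of the path. The bond orders are of Wiberg's kind, in the IAO basis and the charges are IAO charges.

Where do the atoms stand near the start of the stretch in which the bonds change? Three distances are the ones to watch: the gap H7-H6 and the bonds H7-C7 and C6-H6. In the calculation, at 8% of the stretch of the path in which the bonds change the electronic energy at B3LYP-D3(BJ)/def2-SVP in the gas phase is 31.3 kcal/mol above the minimum at the reactant end of the path, with H7-H6 at 1.52 Å (bond order 0.06), H7-C7 at 1.21 Å (0.85), C6-H6 at 1.27 Å (0.84).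

Next comes the top of the climb. Where on the stretch does it stand? The transition state comes at 41% of the stretch of the path in which the bonds change. The blind forecast that the transition state would be late does not hold: judged by how far the bond changes have come, the transition state is central.

How high is that saddle point? The calculation arrives at a barrier in electronic energy above the minimum at the reactant end of the path at B3LYP-D3(BJ)/def2-SVP in the gas phase that comes to 60.3 kcal/mol. Beside it stands a barrier in electronic energy above the minimum at the reactant end of the path at ωB97M-V/def2-TZVP//B3LYP-D3(BJ)/def2-SVP in the gas phase that comes to 64.4 kcal/mol. The blind forecast of 58.0 kcal/mol for the barrier in electronic energy above the minimum at the reactant end of the path at B3LYP-D3(BJ)/def2-SVP in the gas phase was 2.3 kcal/mol too low.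

What do the two carbon-hydrogen bonds do relative to each other? At the transition state, C6-H6 and H7-C7 are about equally far along. Bond by bond, C6-H6 is half changed at 36% of the stretch of the path in which the bonds change, and H7-C7 is half changed at 37% of that stretch. The blind forecast that H7-C7 would change before C6-H6 along the path does not hold: along the path C6-H6 and H7-C7 change together.

How many stages does the path run in? The forecast that the path would run in one stage holds: the path runs in one stage.

What remains to look at is the far side of the saddle point, with the same three distances read once more. Here the optimised path has it that at 74% of the stretch of the path in which the bonds change the electronic energy at B3LYP-D3(BJ)/def2-SVP in the gas phase is 50.5 kcal/mol above the minimum at the reactant end of the path, with H7-H6 at 0.79 Å (bond order 0.85), H7-C7 at 1.90 Å (0.11), C6-H6 at 1.97 Å (0.09). The point at 74% of that stretch is not the path's end: its energy stands 19.1 kcal/mol above the minimum at the product end of the path. The step carries a reaction energy in electronic energy between the minima at the two ends of the path at B3LYP-D3(BJ)/def2-SVP in the gas phase that comes to 31.4 kcal/mol.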